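Start with what the drawing alone guarantees. In `C[CH:4]=[C:7]=O` the terminal carbon C4 bears a methyl group and a hydrogen and is doubly bonded to C7, and C7 carries the carbonyl oxygen. In `C[Si](C)(C)OC[CH:5]=[O:2]` the carbonyl carbon C5 bears a hydrogen and a methylene group, that methylene links through oxygen to a trimethylsilyl group, and O2 is the carbonyl oxygen. The product `C[C@@H:4]1[C:7](=O)[O:2][C@@H:5]1CO[Si](C)(C)C` holds a four-membered ring. Which bonds must change to reach it? Two bonds form: C4-C5 and C7-O2. C4-C7 drops to a single bond, and C5-O2 drops to a single bond.

What would one anticipate from these structures alone? The forecaster reasoned that C7 should act as the electrophile and that a lone pair on O2 should attack it. It expected C7-O2 to form earlier and C4-C5 to close later on the same descent. The forecaster pictured one transition state with no discrete intermediate, and it judged the bond-making staggered enough to call the path two stages. For the height, the forecaster argued that uncatalysed cycloadditions of this kind should be slow. It expected the methyl group on C4 to slow the step slightly, and it thought the side chain on C5 would do little to activate the aldehyde. The forecaster reasoned that a ring closure only mildly exothermic should have a central transition state midway between reactants and product.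

Each of those claims needs a number, and a number needs a convention. What follows is electronic energy at B3LYP-D3(BJ)/def2-SVP in the gas phase wherever nothing else is named, with each barrier counted from the complex of the two partners. Bond orders are Wiberg bond orders in the IAO basis.

What has to be known at the low end of the stretch? The distance across each new bond, its bond order, and the energy there. 2% into the stretch of the path in which the bonds change, the electronic energy at B3LYP-D3(BJ)/def2-SVP in the gas phase stands at 13.0 kcal/mol above the complex of the two partners; C4-C5 is 2.68 Å long (bond order 0.04), C7-O2 is 2.22 Å long (0.08).

Next comes the summit itself. How high does the saddle point stand? The calculation gives a 25.2 kcal/mol barrier in electronic energy above the complex of the two partners at B3LYP-D3(BJ)/def2-SVP in the gas phase. Beside it stands a 27.3 kcal/mol barrier in electronic energy above the complex of the two partners at ωB97M-V/def2-TZVP//B3LYP-D3(BJ)/def2-SVP in the gas phase. On the matter of height, the blind forecast of 28.0 kcal/mol for the barrier in electronic energy above the complex of the two partners at B3LYP-D3(BJ)/def2-SVP in the gas phase was 2.8 kcal/mol too high.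

A height is one fact and a location another. Where on the path does the saddle point lie? The transition state lies at 32% of the stretch of the path in which the bonds change. As for its position, the blind forecast that the transition state would be central does not hold: judged by how far the bond changes have come, the transition state is early. How many stages does the path run in, then? The forecast that the path would run in two stages does not hold: the path runs in one stage.

Past the saddle point, the same two distances and their bond orders are what to check again, along with the energy. 73% into the stretch of the path in which the bonds change, the electronic energy at B3LYP-D3(BJ)/def2-SVP in the gas phase stands at 8.2 kcal/mol above the complex of the two partners; C4-C5 is 1.83 Å long (bond order 0.82), C7-O2 is 1.41 Å long (0.92).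

Do the two new bonds change together or one after the other? The measure to ask for is the place on the path where each bond stands midway through its change. C7-O2 reaches half of its change at 34% of the stretch of the path in which the bonds change. For the other new bond, C4-C5 reaches half of its change at 44% of that stretch. The blind forecast that C7-O2 would change before C4-C5 along the path has the numbers leaning in its favour: they put C7-O2 ahead, though not by enough on every measure for a firm call.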